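`C[C:6](C)=[S+:7][O-:4].C[C:1]#[C:9]c1ccccc1F`

Two methyl groups sit on C6 of the sulfine `C[C:6](C)=[S+:7][O-:4]`, and C6 is doubly bonded to S7, which carries O4. S7 bears the formal positive charge and O4 the formal negative charge; O4 has no neighbour besides S7. In the alkyne `C[C:1]#[C:9]c1ccccc1F` the triple bond joins C1 and C9. C1 bears a methyl group. C9 bears a phenyl ring with a fluorine on the ring carbon ortho to the point of attachment. The two ends of the triple bond thus carry different groups, and neither end carries a hydrogen.

What do the two molecules become? The reaction as drawn is `C[C:6](C)=[S+:7][O-:4].C[C:1]#[C:9]c1ccccc1F>>C[C:6]1(C)[S:7][O:4][C:9](c2ccccc2F)=[C:1]1C`.

As drawn, from left to right, this step is a 1,3-dipolar cycloaddition of a sulfine (a thiocarbonyl oxide) to an alkyne.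

Which bonds are new? Two bonds form. C6-C1 joins the dimethyl-substituted carbon of the sulfine to the methyl-bearing carbon of the alkyne. O4-C9 joins the oxygen of the sulfine to the alkyne carbon that bears the fluorophenyl group. As drawn, no bond breaks.

Which of the old bonds change as drawn? C6-S7 drops to a single bond. C1-C9, a triple bond in the alkyne, drops to a double bond in the product. In the product S7 and O4 carry no formal charge.

Which atoms make up the ring? Going round from C6, the path runs to C1, on to C9, then to O4, then to S7, and from S7 back to C6. The ring of the product therefore holds three carbons, one sulfur and one oxygen. At the saddle point these same reacting atoms form a ring of five atoms.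

What does each ring atom carry in the product? C6 keeps its two methyl groups and is bonded to S7 and C1 as well. C1 keeps its methyl group. C9 keeps the fluorophenyl group and now bears O4. The ring double bond lies between C1 and C9. S7 stands between C6 and O4 and carries no substituent.

Energies are electronic, at B3LYP-D3(BJ)/def2-SVP in the gas phase, counted from the complex of the two partners; how far a bond has come means the share made of its change in Wiberg bond order between the path's two ends. 26.1 kcal/mol up to the saddle point, -43.0 kcal/mol from end to end of the path. The saddle point in numbers: C6-C1 2.16 Å (bond order 0.38) and O4-C9 2.29 Å (bond order 0.23). On the mean the two forming bonds have come 31% of their way at the saddle point; the 405 steps of its class computed alike show a median of 30%, eight of ten between 28% and 31%: this step lies at the upper edge of that span, within a point of its end. Up to a reaction energy of -57.5 kcal/mol, their median, these steps make up the more downhill half, with saddle points at a median of 29%; the other half at 30%: within a point of each other: in this class the two halves do not part; this step is of the less downhill half. Three classes computed alike, in the order of their median reaction energies, each with that median and with the median of how far the bonds have come at its saddle points: this step's class, 405 steps: -57.5 kcal/mol, 30%; a six-electron ring closure of a dienylketene to a cyclohexa-2,4-dienone, 94 steps: -28.2 kcal/mol, 28%; a Diels-Alder reaction of an azine with an alkene, 210 steps: -7.0 kcal/mol, 42%. A next step of this step's class has 2 points to allow for around the class's median: eight of ten or more of its steps keep within that. The def2-SVP basis is too small for the bonds of oxidised sulfur. On the same geometries the more reliable ωB97M-V/def2-TZVP gives this step a barrier of 33.3 kcal/mol and a reaction energy of -36.9 kcal/mol. At ωB97M-V/def2-TZVP the median reaction energy for this step's class would be about -50 kcal/mol in place of -57.5 kcal/mol. At ωB97M-V/def2-TZVP the median reaction energy for the Diels-Alder reaction of an azine with an alkene would be about -13 kcal/mol in place of -7.0 kcal/mol.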